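In `C[N:6]1C[C:8]1(O)[CH:1]=[C:5]=[NH:3]>>[H]/[N:3]=[C:5]1/[CH:1]=[C:8](O)C[N:6]1C`, a methyl group sits on N6, a hydroxyl group sits on C8, and C8 also bears the chain that runs through C1 and C5 to N3. A class means here the same pattern of bonds that form, break or change their order, between the same elements; its members are steps of two public data sets, computed anew.

What is the starting molecule? It is an aziridine: N6, C8 and one methylene carbon make up a three-membered ring. The four bonds of C8 go to N6, the methylene carbon, the hydroxyl oxygen and C1, and C8 carries no hydrogen. C1 carries one hydrogen and is doubly bonded to C5. C5 is doubly bonded to N3 as well, and N3 carries one hydrogen. The chain is a ketenimine, with its two cumulated double bonds meeting at C5. Both sides of the reaction are neutral, and no atom is drawn with a formal charge.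

Which bonds change? N6-C5 forms and N6-C8 breaks. In the same step, C5-C1 drops to a single bond and C8-C1 rises to a double bond. C5-N3 is drawn double on both sides of the reaction.

Which bonds stay as drawn? The methyl group stays on N6 and the hydroxyl group stays on C8. The methylene carbon keeps its bonds to N6 and to C8.

What is new in the product? `[H]/[N:3]=[C:5]1/[CH:1]=[C:8](O)C[N:6]1C` holds a five-membered ring made of N6, the methylene carbon, C8, C1 and C5. C5 now bears N3 as an exocyclic imine nitrogen, and the hydroxyl group stands on the ring double bond at C8.

What ring do the labelled atoms form at the saddle point? There N6, C5, C1 and C8 form a ring of four atoms, and C5-N3 lies outside it.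

Electronic energies in the gas phase, barriers from the minimum at the reactant end of the path; both levels on geometries from B3LYP-D3(BJ)/def2-SVP. The barrier of this step: 29.0 kcal/mol at B3LYP/def2-SVP; 27.6 kcal/mol at B3LYP-D3(BJ)/def2-SVP; the move, -1.4 kcal/mol. For that change the class's median is -0.4 kcal/mol over 181 steps computed alike; eight of ten lie between -1.1 kcal/mol and +0.1 kcal/mol; this step lies under the lower end of that span. The class's median move, -0.4 kcal/mol, is small: what counts on a next step of this class computed alike is the allowance: the barrier at B3LYP/def2-SVP with the median added came within 0.7 kcal/mol of the barrier at B3LYP-D3(BJ)/def2-SVP in eight of ten or more of these steps. This step's own sum, 28.6 kcal/mol, misses its barrier at B3LYP-D3(BJ)/def2-SVP by 1.0 kcal/mol: more than the allowance; taken as it is, the barrier at B3LYP/def2-SVP misses that at B3LYP-D3(BJ)/def2-SVP by 1.4 kcal/mol; this step is one of the 181 steps counted.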